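Which bonds are new and which are gone between the two sides of `CN=[C:4]=[N:5]C.Fc1cc(F)cc([C:2](=[O:3])[OH:8])c1>>C/N=[C:4](/[NH:5]C)[O:3][C:2](c1cc(F)cc(F)c1)=[O:8]`, and what is each molecule?

On the left, `CN=C=NC` is a carbodiimide with a methyl group on each nitrogen, and `O=C(O)c1cc(F)cc(F)c1` is a benzoic acid whose ring bears fluorine at both positions meta to the carboxyl group. The step drawn here, read from left to right, is an addition of a carboxylic acid to a carbodiimide over a ring of six, giving the O-acylisourea.

C4 is the central carbon of the carbodiimide, and N5 is one of its two nitrogens. C2 is the carboxyl carbon of the acid and carries the difluorinated ring. O3 is the carbonyl oxygen of the acid, and O8 is its hydroxyl oxygen, which carries H8. The single molecule on the right, `C/N=C(/NC)OC(=O)c1cc(F)cc(F)c1`, holds every atom of both reactants.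

Two bonds are new on the product side: C4-O3 forms between the central carbon and the carbonyl oxygen of the acid, and N5-H8 forms between the nitrogen and the hydrogen of the acid. One bond is lost: O8-H8 breaks. As drawn, N5-C4 drops to a single bond, O3-C2 drops to a single bond, and C2-O8 rises to a double bond. On the product side O3 bridges C2 and C4, O8 is the carbonyl oxygen, and N5 carries the former H8 beside its methyl group. No atom bears a formal charge on either side.

Throughout this class two molecules become one; the level is B3LYP-D3(BJ)/def2-SVP in the gas phase, for geometries and harmonic frequencies too; both reaction energies are taken between the separate, relaxed molecules of the two sides, the reactant side's energy being taken off the product side's; each species counts as an ideal gas at 1 atm, 298.15 K. The electronic reaction energy of this step, -20.8 kcal/mol, becomes -5.9 kcal/mol in free energy: the correction amounts to +14.9 kcal/mol. The entropy term alone comes to +12.9 kcal/mol: the product is one molecule where two moved and turned freely, and that motion is now vibration; the remaining +2.0 kcal/mol of the correction comes from zero-point energy and thermal enthalpy. Across all classes, over 22,021 computed steps in which two molecules become one (none larger than 28 non-hydrogen atoms), +18.1 kcal/mol is the median correction, and from +16.1 kcal/mol to +19.7 kcal/mol lie four in five; a step of an unknown class can go by this: add 18.1 kcal/mol to its electronic reaction energy, give or take 2.0 kcal/mol. That margin comes from the classes counted, most of them cycloadditions, and does not hold for every class: many steps that join two molecules add only about 15 kcal/mol. Among 49 counted steps of this class the median correction is +15.1 kcal/mol; +14.5 kcal/mol to +16.5 kcal/mol holds four in five; this step lies inside that range. With the class known, add 15.1 kcal/mol to a further step's electronic reaction energy to get the one in free energy, with a margin of 1.4 kcal/mol (how far that range reaches from its median); such a margin covers the correction alone and says nothing of how accurate either reaction energy is. Worked on this step, the rule by the count of molecules gives -2.7 kcal/mol; computed: -5.9 kcal/mol; 3.2 kcal/mol apart, outside the count's margin of 2.0 kcal/mol. With the class's median instead, -20.8 kcal/mol plus 15.1 kcal/mol makes -5.7 kcal/mol, 0.2 kcal/mol away from the computed -5.9 kcal/mol, inside the class's margin of 1.4 kcal/mol; on this step the class's rule is the closer of the two.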